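`[H]/N=[C:7](\C)[OH:8].C=[C:1]=[CH:5]N`

Which bonds between C7, C5, C1 and O8 have to be made and broken in `[H]/N=[C:7](\C)[OH:8].C=[C:1]=[CH:5]N>>[H]/N=[C:7](\C)[CH:5](N)[C:1](=C)[OH:8]`, and how high is the barrier of this step?

A carbon-carbon bond forms, a carbon-oxygen bond forms, a carbon-oxygen bond breaks and a carbon-carbon double bond becomes a single bond: this step and the other members of its class, steps that start from two molecules, taken from a public data set and computed anew, share this pattern of bonds. The class takes in which changing bonds share an atom and leaves out all else in a structure; in size the members go up to 10 non-hydrogen atoms.

Take the two molecules in turn. In `[H]/N=[C:7](\C)[OH:8]` the reacting carbon is C7. It bears a methyl group, a double bond to an imino nitrogen that carries one hydrogen, and the hydroxyl oxygen O8. The partner `C=[C:1]=[CH:5]N` is an allene with an amino group. Its middle carbon is C1, which has one double bond to a methylene end and a second double bond to C5. The carbon C5 bears the amino group and one hydrogen. Neither molecule carries a formal charge.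

Now the changes, atom by atom. The bond C7-O8 breaks, and the oxygen O8 forms the new bond O8-C1. The carbon C7 forms the new bond C7-C5, and C5-C1 drops to a single bond. At the saddle point the reacting atoms C7, O8, C1 and C5 form a ring of four atoms. In the product `[H]/N=[C:7](\C)[CH:5](N)[C:1](=C)[OH:8]`, C7 bears C5 where O8 stood, C5 bears C7 beside its amino group, and C1 bears the hydroxyl oxygen O8 beside its methylene end.

Measured from the separated molecules, the two barriers share one level, B3LYP-D3(BJ)/def2-SVP, which also gave geometries and harmonic frequencies; each gas counts as ideal, 1 atm, 298.15 K; in this class two molecules meet at the saddle point. Three terms lead from the electronic barrier to the free energy of activation: zero-point energy, thermal enthalpy, and minus the temperature times the entropy, each as a change. A correction of +12.6 kcal/mol leads from this step's barrier of 66.6 kcal/mol in electronic energy to 79.2 kcal/mol in free energy. At the saddle point the two partners travel and tumble as one body; the free motion that is lost shows in the entropy term, +13.7 kcal/mol by itself. Among 170 steps of this class the correction runs from +9.8 kcal/mol to +14.2 kcal/mol in four cases of five, with +12.6 kcal/mol as its median; the step told here lies inside that range. With only the electronic barrier of a further step in hand: add 12.6 kcal/mol, keep 2.8 kcal/mol as margin; at least four of five counted steps lay inside. For this step the sum is 79.2 kcal/mol, the computed barrier 79.2 kcal/mol: a gap of 0.0 kcal/mol, inside the margin.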